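`C[CH2:9][OH:7].Fc1cccc([C:2](C(F)(F)F)=[O:5])c1>>C[CH:9]=[O:7].Fc1cccc([C@H:2](C(F)(F)F)[OH:5])c1`

`C[CH2:9][OH:7].FC(F)(F)[C:2](C1OCCO1)=[O:5]>>C[CH:9]=[O:7].FC(F)(F)[C@H:2](C1OCCO1)[OH:5]`

As drawn, from left to right, either reaction is an uncatalysed transfer of two hydrogens from an alcohol to a carbonyl group.

Ethanol is the alcohol in both reactions, and in both the carbonyl partner is a ketone with a trifluoromethyl group on its carbonyl carbon. In ethanol, C9 is the carbon that carries the oxygen O7; H9 sits on C9 and H7 sits on O7. In the ketone, C2 is the carbonyl carbon and O5 is its oxygen. The bond changes are the same for both members. H9 leaves C9 and ends up on C2: H9-C9 breaks and H9-C2 forms. H7 leaves O7 and ends up on O5: O7-H7 breaks and H7-O5 forms. C9-O7 rises to a double bond, and C2-O5 drops to a single bond.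

The one group that differs stands directly on C2, an atom that gains a bond, beside the trifluoromethyl group. In the 3-fluorophenyl member it is a benzene ring, joined through a ring carbon, with a fluorine at the meta position. In the 1,3-dioxolan-2-yl member it is a saturated five-membered ring of three carbons and two oxygens, joined through the carbon between the two oxygens. Neither ring takes part in the drawn bond changes.

One product of both reactions is acetaldehyde. The other is a secondary alcohol: C2 now carries the former H9, a hydroxyl group made of O5 and the former H7, the trifluoromethyl group and the group that differs.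

Both levels use one set of geometries, optimised at B3LYP-D3(BJ)/def2-SVP; the two barriers have the same kind of zero: the separated molecules; the numbers compared are electronic energies in the gas phase; at 1.0 kcal/mol or less a gap counts as too close to call.

The 3-fluorophenyl member's barrier stands at 17.1 kcal/mol and the 1,3-dioxolan-2-yl member's at 10.0 kcal/mol at B3LYP-D3(BJ)/def2-SVP; the gap is 7.1 kcal/mol, and the lower barrier is the 1,3-dioxolan-2-yl member's.

At B3LYP-D3(BJ)/def2-TZVP, the 3-fluorophenyl member has a barrier of 23.5 kcal/mol and the 1,3-dioxolan-2-yl member one of 17.1 kcal/mol; the 1,3-dioxolan-2-yl member's is the lower by 6.4 kcal/mol.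

Set against B3LYP-D3(BJ)/def2-SVP, B3LYP-D3(BJ)/def2-TZVP moves the 3-fluorophenyl member's barrier by +6.4 kcal/mol and the 1,3-dioxolan-2-yl member's by +7.1 kcal/mol; the 1,3-dioxolan-2-yl member's barrier less the 3-fluorophenyl member's makes a gap of -7.1 kcal/mol before the change and of -6.4 kcal/mol after, a move of 0.7 kcal/mol.

Among 271 counted pairs that 267 reactions of the class form, barriers move by 5.6 kcal/mol in the median, gaps by 0.4 kcal/mol, each taken without its sign; in eight of ten pairs the gap moves by 0.8 kcal/mol at most; of the 163 pairs with a called gap at B3LYP-D3(BJ)/def2-SVP the order is the same at B3LYP-D3(BJ)/def2-TZVP for 129, the other way round for none and too close to call for 34; this pair is among those counted.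

When a further pair of the class is taken up, carry the gap over from B3LYP-D3(BJ)/def2-SVP to B3LYP-D3(BJ)/def2-TZVP unchanged and allow 0.8 kcal/mol, which covers eight cases of ten; the barriers themselves move at least twice as far: 5.6 kcal/mol in the median against 0.4 kcal/mol; these numbers are on the change of level alone, not on how true either level is.

Worked on this pair: a move of 0.7 kcal/mol, within the allowance of 0.8 kcal/mol; the 1,3-dioxolan-2-yl member has the lower barrier at B3LYP-D3(BJ)/def2-SVP and at B3LYP-D3(BJ)/def2-TZVP alike: the order holds.

How often such an estimate holds was counted on some computed cases of the class; for further cases it may hold less often.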